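`[Rh+2:3]<-1<-2<-3<-4(<-[c-]5(C)[c]4([c]3(C)[c]1(C)[c]52C)C)(<-[n:2]1c([NH:6]C(=O)Nc2ccccc2)c2ccccc2cc1-c1cccc[cH:4]1)[O:5]C(=[O:7])C(C)(C)C`

What stays put across the step: N2 of the isoquinoline and O5 of the carboxylate both sit on Rh3, and the urea arm on the ring carbon beside N2 keeps H6. Here is the step: `[Rh+2:3]<-1<-2<-3<-4(<-[c-]5(C)[c]4([c]3(C)[c]1(C)[c]52C)C)(<-[n:2]1c([NH:6]C(=O)Nc2ccccc2)c2ccccc2cc1-c1cccc[cH:4]1)[O:5]C(=[O:7])C(C)(C)C>>[Rh+2:3]<-1<-2<-3<-4<-5(<-[O:5]=C([OH:7])C(C)(C)C)(<-[c]6(C)[c]2([c]5([c]3([c-]64C)C)C)C)[c:4]2c(-c3cc4c(c([NH:6]C(=O)Nc5ccccc5)[n:2]13)cccc4)cccc2`

What happens here is a carbon-hydrogen cleavage at rhodium in which a bound carboxylate takes the hydrogen. Reading the metal first: the ligands on Rh3 at the start include pentamethylcyclopentadienyl and pivalate. The source of both geometries and energies is OrbMol v2, a neural network potential. The carboxylate carbon carries a tert-butyl group, with O5 on the metal and O7 free. The phenyl ring on the isoquinoline offers its ortho carbon C4, which carries H4, and the urea ends in a second phenyl ring. As drawn, Rh3-C4 and H4-O7 form, and C4-H4 breaks. The new metal ring runs through Rh3, N2 and C4.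

Is C4 already near the metal at the start? The drawing omits it, but at the start C4 is in contact with Rh3. Where does the chelate opening go in the count? Opening the carboxylate chelate comes before this step and is not in the barrier. What about charge and counterion? The system bears a single positive charge, and the counterion was left out.

Now the three points, starting with the bonds that change. Rh3-C4 is 2.61 Å before the step, 2.20 Å at the saddle point and 2.05 Å after the step. H4-O7 passes from 1.29 Å at the saddle to 0.99 Å after the step. C4-H4 is 1.09 Å before the step and 1.37 Å in the transition state. How straight is the transfer? The angle C4-H4-O7 is 166° at the transition state. How far do the spectators move? Rh3-O5 passes from 2.07 Å before the step to 2.12 Å in the transition structure and to 2.19 Å after the step. At the saddle point Rh3-N2 reads 2.12 Å; it is 2.15 Å before the step and 2.11 Å after the step. What does the new chelate bite look like? The angle N2-Rh3-C4 passes from 77° in the transition structure to 78° after the step. And what does H6 do meanwhile? The contact H6···O5 passes from 1.8 Å through 1.9 Å at the saddle point to 2.0 Å.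

On to the energies. OrbMol v2 aims to copy ωB97M-V/def2-TZVPD, and a small network taught at that level on like steps corrected the electronic energies. Bookkeeping note: electronic energies include no zero-point energy, and a hydrogen moves in this step. Gas-phase electronic energy is meant, counted from the starting minimum. The path passes over a saddle point 13.5 kcal/mol above the start. The barrier comes from one initial conformer. The profile also gives 11.1 kcal/mol for the reverse step, and the second minimum sits 2.4 kcal/mol above the first.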